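In `[CH2:1]=[CH:2][C:3](=[CH2:4])C(F)(F)F` the trifluoromethyl group sits on C3, and the two ends of the diene, C1 and C4, carry hydrogens alone. In `O=C1C=CC(=O)[C:9](Br)=[CH:7]1` the bromine sits on C9, C7 carries one hydrogen, and each of these two carbons is bonded to a carbonyl carbon. C1-C7 and C4-C9 are the new bonds, and they close a six-membered ring. As drawn, from left to right, this step is a Diels-Alder reaction.

The forecaster reasoned that the two carbonyl groups and the bromine would make the quinone a strong acceptor. The trifluoromethyl group should weaken the diene as a nucleophile, and reaching the needed conformation would cost the diene energy. The forecaster expected a barrier above those of quinones with electron-rich dienes. It reasoned that two pi bonds would turn into two sigma bonds, and that lost quinone conjugation would offset part of the gain. It expected an exothermic step.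

Unless something else is named, an energy here is an electronic energy at ωB97M-V/def2-TZVP on geometries from B3LYP-D3(BJ)/def2-SVP in the gas phase, and a barrier is counted from the separated molecules. This step's numbers are for its exo transition state. The calculation gives a 16.9 kcal/mol barrier in electronic energy above the separated molecules at ωB97M-V/def2-TZVP//B3LYP-D3(BJ)/def2-SVP in the gas phase. For this climb, the blind forecast of 15.5 kcal/mol for the barrier in electronic energy above the separated molecules at ωB97M-V/def2-TZVP//B3LYP-D3(BJ)/def2-SVP in the gas phase was 1.4 kcal/mol too low, which counts as a hit. The product side comes with a reaction energy in electronic energy between the separate, relaxed molecules of the two sides at ωB97M-V/def2-TZVP//B3LYP-D3(BJ)/def2-SVP in the gas phase that comes to -48.7 kcal/mol. The blind forecast of -31.0 kcal/mol for the reaction energy in electronic energy between the separate, relaxed molecules of the two sides at ωB97M-V/def2-TZVP//B3LYP-D3(BJ)/def2-SVP in the gas phase was 17.7 kcal/mol too high.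

The starting point of the count can also change. A second zero brings a 22.0 kcal/mol barrier in electronic energy above the complex of the two partners at ωB97M-V/def2-TZVP//B3LYP-D3(BJ)/def2-SVP in the gas phase. Counted from the complex of the two partners the barrier in electronic energy at B3LYP-D3(BJ)/def2-SVP in the gas phase is 7.4 kcal/mol higher than counted from the separated molecules. Keep basis-set superposition in mind: with a double-zeta basis, partners that sit close use each other's basis functions, so the complex and the saddle point both come out a few kcal/mol too low relative to the separated molecules.

The method can also change while the geometries stay the same. On the geometries optimised at B3LYP-D3(BJ)/def2-SVP, the saddle point's and those of the minima on both sides, the barrier in electronic energy above the separated molecules in the gas phase comes to 10.5 kcal/mol at B3LYP-D3(BJ)/def2-SVP, 23.2 kcal/mol at B3LYP/6-31G(d), 9.9 kcal/mol at B3LYP-D3(BJ)/6-31G(d) and 16.9 kcal/mol at ωB97M-V/def2-TZVP. Two shifts remain to be read against the method of the geometries. First, set against B3LYP-D3(BJ)/def2-SVP, B3LYP/6-31G(d)//B3LYP-D3(BJ)/def2-SVP raises the barrier, counted from the separated molecules, by 12.7 kcal/mol, both in electronic energy in the gas phase. Next, set against B3LYP-D3(BJ)/def2-SVP, B3LYP-D3(BJ)/6-31G(d)//B3LYP-D3(BJ)/def2-SVP moves the barrier, counted from the separated molecules, by 0.6 kcal/mol, which counts as about the same, both in electronic energy in the gas phase.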